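The first reactant, `C/[N:5]=[N+:8](\C)[N-:1]C(=O)CC#N`, is a chain of three nitrogens. N5 carries a methyl group, the central N8 carries a second methyl group, and N1 carries a cyanoacetyl group, bonded through its carbonyl carbon. As drawn, N8 bears the formal positive charge and N1 the formal negative charge. The second reactant, `[CH:9]#[C:6]CC#N`, is a terminal alkyne: C6 bears a cyanomethyl group and C9 bears only hydrogen. Each end of the nitrogen chain can bond to either alkyne carbon, so a five-membered ring can close in two ways.

On path 1, `C/[N:5]=[N+:8](\C)[N-:1]C(=O)CC#N.N#CC[C:6]#[CH:9]>>C[N:5]1[N:8](C)[N:1](C(=O)CC#N)[C:6](CC#N)=[CH:9]1`, N5-C9 and N1-C6 form. Its product, `C[N:5]1[CH:9]=[C:6](CC#N)[N:1](C(=O)CC#N)[N:8]1C`, has the cyanomethyl group on the ring carbon bonded to N1. On path 2, `C/[N:5]=[N+:8](\C)[N-:1]C(=O)CC#N.N#CC[C:6]#[CH:9]>>C[N:5]1[N:8](C)[N:1](C(=O)CC#N)[CH:9]=[C:6]1CC#N`, N5-C6 and N1-C9 form. Its product, `C[N:5]1[C:6](CC#N)=[CH:9][N:1](C(=O)CC#N)[N:8]1C`, has that group on the ring carbon bonded to N5. In both, N5-N8 drops to a single bond and C6-C9 drops from a triple to a double bond.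

The forecaster reasoned that the carbonyl would drain electron density from N1 and leave N5 as the stronger nucleophile. The forecaster thought that the cyanomethyl group would act as a mild withdrawing group on C6. Path 2 should then send N5 to C6 and N1 to the unencumbered C9. Path 1 would set the cyanomethyl and cyanoacetyl groups side by side. The forecaster expected that path 2 would have the lower barrier. It guessed a figure for the gap as well.

Barriers are counted from the separated molecules; unless something else is named they are given in electronic energy, in the gas phase, at ωB97M-V/def2-TZVP//B3LYP-D3(BJ)/def2-SVP. The blind forecast that path 2 would have the lower barrier does not hold: the barrier in electronic energy above the separated molecules at ωB97M-V/def2-TZVP//B3LYP-D3(BJ)/def2-SVP in the gas phase on path 1, 8.2 kcal/mol, is lower than that on path 2, 10.2 kcal/mol. On the size of the gap, the blind forecast of 2.0 kcal/mol for the gap by which path 2 would lie below the other, both barriers taken in electronic energy above the separated molecules at ωB97M-V/def2-TZVP//B3LYP-D3(BJ)/def2-SVP in the gas phase, came out 4.0 kcal/mol too large.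

The next question is what the two saddle points look like, each with a ring of five reacting atoms. Charges are IAO charges and bond orders are Wiberg bond orders in the IAO basis, at B3LYP-D3(BJ)/def2-SVP. Path 1 reaches its transition state with 2.06 Å for N5-C9 and 2.19 Å for N1-C6 at the transition state of path 1. Path 2 reaches its own with 2.17 Å for N5-C6 and 2.09 Å for N1-C9 at the transition state of path 2, and N1-C9 and N5-C6 are about equally far along at the transition state of path 2. The transition state is early in both paths.

With both structures described, the comparison of the paths can be stated: path 1 is favoured over path 2, of the paths computed, and the barrier in electronic energy above the separated molecules at ωB97M-V/def2-TZVP//B3LYP-D3(BJ)/def2-SVP in the gas phase of path 1 lies 2.0 kcal/mol below that of path 2.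

What separates the two structures electronically? At the nitrogen terminus bearing the cyanoacetyl group, the charge on N1 at the transition state of path 2, -0.24 e, and that at the transition state of path 1, -0.25 e, are about the same. For the alkyne carbons, the calculation has C9 with a charge of -0.20 e at the transition state of path 1 and C6 with a charge of 0.00 e. Across the fork, the same two atoms appear as C9 with a charge of -0.16 e at the transition state of path 2 and C6 with a charge of -0.05 e.

The two rings also have their own energies relative to the starting molecules. Path 1 comes to a reaction energy on path 1 of -64.3 kcal/mol in electronic energy between the separate, relaxed molecules of the two sides at ωB97M-V/def2-TZVP//B3LYP-D3(BJ)/def2-SVP in the gas phase. Path 2 comes to a reaction energy on path 2 of -63.3 kcal/mol in electronic energy between the separate, relaxed molecules of the two sides at ωB97M-V/def2-TZVP//B3LYP-D3(BJ)/def2-SVP in the gas phase.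

One last question is how the paths compare with energies taken from the geometry optimisation itself. The barrier in electronic energy above the separated molecules at B3LYP-D3(BJ)/def2-SVP in the gas phase on path 1, 2.0 kcal/mol, is lower than that on path 2, 4.5 kcal/mol.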